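The step as drawn is `CC[C@H](c1cc(OC)c2c(c1OC)C(=O)C=CC2=O)[OH:3].CC(C)[C:7](=O)[n+:4]1ccc(N2CCCC2)cc1.CC(C)C(=O)[O-:9]>>CC[C@H](c1cc(OC)c2c(c1OC)C(=O)C=CC2=O)[O:3][C:7](=O)C(C)C.CC(C)C(=O)[OH:9].c1c[n:4]ccc1N1CCCC1`. O3 is the hydroxyl oxygen of the substrate, and H3 sits on it. The carbon bearing O3 also carries an ethyl group, a hydrogen and a benzene ring. On that ring, one neighbour of the attached carbon bears a methoxy group and the other a hydrogen, and the ring is fused to a second ring with two carbonyl groups and a carbon-carbon double bond. C7 is the carbonyl carbon of the isobutyryl group: it carries the carbonyl oxygen and an isopropyl group, and it is bonded to N4. N4 is the ring nitrogen of the pyridinium and bears the formal positive charge. The ring carbon opposite N4 carries a pyrrolidine ring through its nitrogen. O9 is an oxygen of the isobutyrate, with the formal negative charge.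

Comparing the two sides, O3-C7 and H3-O9 form, while C7-N4 and O3-H3 break. What happens here is an acyl transfer from an acyl pyridinium ion to an alcohol, with a carboxylate taking the proton.

Two questions come to mind. How long are the bonds at C7 at the transition state? And where does H3 sit between O3 and O9?

At C7, the bond to the ring nitrogen shows C7-N4 measuring 1.48 Å at the path's reactant end and C7-N4 measuring 1.54 Å at the saddle. The new bond to the substrate shows O3-C7 measuring 1.98 Å in the transition structure and O3-C7 measuring 1.37 Å at the path's end. For the proton, the hydroxyl bond shows O3-H3 of length 1.00 Å in the path's first minimum and O3-H3 measuring 1.20 Å in the transition structure. On the isobutyrate side there is H3-O9 measuring 1.22 Å at the transition state and H3-O9 measuring 0.98 Å at the path's product end.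

Lengths from different kinds of bond are hard to compare, and bond orders help here. A note on the term: GFN2-xTB provided the Wiberg bond orders. How much bonding does each forming bond have in the optimised structure? The computation returns O3-C7 with a bond order of 0.33 at the saddle and H3-O9 with a bond order of 0.41. And the breaking bonds? Here it has C7-N4 with a bond order of 0.81 and O3-H3 with a bond order of 0.42.

Now, how large is the barrier? On the energy side, numbers mean gas-phase electronic energy, measured from the minimum at the start of the path; in that minimum the molecules form a single complex. OrbMol v2 (a neural network potential) gave the coordinates and energies. The potential approximates ωB97M-V/def2-TZVPD. Each electronic energy holds a correction from a small network taught on like steps at the potential's target DFT level. This step has an activation barrier of 9.4 kcal/mol. And where does the step finish? The calculation assigns it a reaction energy of -19.2 kcal/mol from one end of the path to the other, with the products still together as one complex. A single arrangement and conformer of the partners was followed, and a lower one is not ruled out. Electronic energies include no zero-point energy, and a hydrogen moves in this step. The path ends with the pyridine off the carbon, and a shallow adduct in between cannot be ruled out at the reference level.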